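How far along its path does the saddle point of this boron step lie, and does it go with the other steps of its class?

Let us start from the bonds that have to be made and broken, which you can read straight off the reaction as drawn, `CCS[B:8](SCC)[CH2:7][C:9](C)=[O:4]>>CCS[B:8](SCC)[O:4][C:9](C)=[CH2:7]`. B8-O4 forms and B8-C7 breaks. As drawn, from left to right, this step is a 1,3-shift of boron from carbon to oxygen in an alpha-boryl ketone.

Now go through the two structures patiently, atom by atom, and see what each reacting atom bears. The reactant is a ketone. Its carbonyl carbon, C9, has three neighbours: a methyl group, the doubly bonded oxygen O4 and the methylene carbon C7. C7 carries two hydrogens and is bonded to both C9 and the boron atom B8. B8 also has three neighbours: C7 and two ethylthio groups, each joined to boron through its sulfur atom. O4 has C9 as its one neighbour.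

Then turn to the product and ask the same questions. B8 again has three neighbours, and two of them are the sulfur atoms of the ethylthio groups. The third is now O4, which is bonded to two atoms, C9 and B8. C7 is now a terminal methylene group: it keeps its two hydrogens, and C9 is its one other neighbour. C9 still bears its methyl group. The product is therefore an enol form of acetone with boron on the oxygen.

Two further bonds complete the account. C7-C9 rises to a double bond, and C9-O4 drops to a single bond. The change is thus confined to four atoms, B8, C7, C9 and O4, linked by the four bonds we have named. The methyl group on C9 and the two ethylthio groups on B8 are drawn unchanged on both sides, and so are the two boron-sulfur bonds. Reactant and product are isomers: one molecule goes in, one molecule comes out, and neither structure carries a formal charge.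

A bond's progress is the share made of its change in Wiberg bond order from end to end of the path; the energies, electronic, in the gas phase, at B3LYP-D3(BJ)/def2-SVP, count from the minimum at the reactant end of the path. This step's barrier is 17.7 kcal/mol and its reaction energy -10.9 kcal/mol. The saddle point in numbers: B8-O4 1.53 Å (bond order 0.75) and B8-C7 1.88 Å (bond order 0.55). On the mean the two forming and breaking bonds have come 54% of their way at the saddle point; the 32 steps of its class computed alike show a median of 52%, eight of ten between 50% and 54%: this step lies at the upper edge of that span, within a point of its end. Halved at the median of their reaction energies, -14.0 kcal/mol, these steps show a median of 51% at the saddle points of the more downhill half and of 52% in the other half: within a point of each other: in this class the two halves do not part; this step is of the less downhill half. The 116 classes computed alike, cut in three by their median reaction energies: in the most downhill third (-107.7 kcal/mol to -31.9 kcal/mol) the classes' saddle points lie at a median of 27%, in the middle third at 40%, in the third at the uphill end (-6.0 kcal/mol to +37.8 kcal/mol) at 51%; this step's class, at -14.0 kcal/mol, is of the middle third; for related steps textbooks know this direction, the more downhill the earlier the saddle point, as the Hammond postulate. In this step's class the bonds have come within 2 points of the class's median in eight of ten or more of the steps: so much to allow for on a next step of the class.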